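How close can someone come to the barrier and the transition state of this step with nothing but the drawing to go on?

Let us begin with what the forecaster could see, and what stayed hidden. It had the structures, the bonds that change and the question, along with the level and the medium. It had no number of the calculation: no energy, no length, no bond order. So let us read the drawing the same way. The reaction is `C[C:6]1=[C:5](C=O)[C:3](=[O:4])[C:8](=[O:10])[N:7]1C>>C/[C:6]([C:5](C=O)=[C:3]=[O:4])=[N:7]\C.[C-:8]#[O+:10]`. As drawn, from left to right, this step is a loss of carbon monoxide from a pyrrole-2,3-dione to an imidoylketene.

The reactant `C[C:6]1=[C:5](C=O)[C:3](=[O:4])[C:8](=[O:10])[N:7]1C` has a five-membered ring made of C3, C5, C6, N7 and C8. C3 and C8 sit side by side in that ring, and each carries a carbonyl oxygen, O4 on C3 and O10 on C8. C5 bears a formyl group, while C6 and N7 each bear a methyl group. Two bonds break, N7-C8 and C8-C3. C8 leaves with O10 as `[C-]#[O+]`, and the remaining atoms open into the chain `C/[N:7]=[C:6](\C)[C:5](=[C:3]=[O:4])C=O`. In that chain N7-C6 rises to a double bond, C3-C5 rises to a double bond and C5-C6 drops to a single bond, while in the departing carbon monoxide C8-O10 rises to a triple bond.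

The forecaster thought of C8-C3 as the weak link between two carbonyl carbons. It expected that bond to stretch the further of the two. The forecaster reasoned that N7-C8 would be stiffened as an amide bond, and it expected only a moderate stretch there. The forecaster argued that the step would form no new bond and would sacrifice an amide bond. It reasoned that the barrier would have to pay for those losses. The forecaster concluded that the transition state would be central.

Now to the calculation, one question at a time. The path runs in one stage.

Start with the amide bond. The optimised structures give N7-C8 measuring 1.41 Å at the reactant end of the path and N7-C8 measuring 2.18 Å at the transition state. The forecast of 1.65 Å for N7-C8 came out 0.53 Å too short.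

Then comes the link between the two carbonyl carbons. Here the calculation has C8-C3 measuring 1.56 Å at the reactant end of the path and C8-C3 measuring 2.39 Å at the transition state. The forecast of 2.05 Å for C8-C3 came out 0.34 Å too short.

From distances we go on to the electrons. Bond orders are Wiberg bond orders in the IAO basis and charges are IAO charges, at B3LYP-D3(BJ)/def2-SVP. The bond order of C8-C3 at the transition state, 0.18, is smaller than that of N7-C8, 0.26. Elsewhere among the ring atoms, the transition state carries a bond order of 1.76 for N7-C6 at the transition state, a bond order of 1.44 for C3-C5 and a bond order of 1.06 for C5-C6. The two carbonyl groups show a bond order of 2.36 for C8-O10 and a bond order of 2.07 for C3-O4.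

The departing carbon holds a charge of 0.38 e on C8 at the reactant end of the path and a charge of 0.16 e on C8 at the transition state. Its ring neighbour holds a charge of 0.31 e on C3 at the reactant end of the path and a charge of 0.47 e on C3 at the transition state.

How far along the path does all this stand? N7-C8 has made 77% of its change in bond order, and C8-C3 has made 80% of its change in bond order. The two breaking bonds have made 79% of their change in bond order on average. The blind forecast that the transition state would be central does not hold: this is a late transition state.

The energies remain. Energies are given in electronic energy at ωB97M-V/def2-TZVP//B3LYP-D3(BJ)/def2-SVP in the gas phase, unless something else is named, and a barrier is counted from the reactant at its lowest located minimum. Across the whole step the calculation sets out a 32.8 kcal/mol reaction energy in electronic energy between the separate, relaxed molecules of the two sides at ωB97M-V/def2-TZVP//B3LYP-D3(BJ)/def2-SVP in the gas phase. The climb comes to a barrier of 43.6 kcal/mol in electronic energy above the reactant at its lowest located minimum at ωB97M-V/def2-TZVP//B3LYP-D3(BJ)/def2-SVP in the gas phase. The blind forecast of 45.0 kcal/mol for the barrier in electronic energy above the reactant at its lowest located minimum at ωB97M-V/def2-TZVP//B3LYP-D3(BJ)/def2-SVP in the gas phase came out 1.4 kcal/mol too high, which counts as a hit.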